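What does it take to run this step, `FC(F)(F)OC[C:7]#[CH:2].Cl[B:9](Cl)[Cl:4]>>FC(F)(F)OC/[C:7](=[CH:2]/[Cl:4])[B:9](Cl)Cl`, and how high a barrier does the calculation put on it?

Two bonds have to be made, C7-B9 and C2-Cl4, and one has to be broken, B9-Cl4. The step drawn here, read from left to right, is a haloboration of an alkyne, boron and the halogen adding to one side over four centres. The alkyne is `FC(F)(F)OC[C:7]#[CH:2]`. C2 is its terminal carbon and bears one hydrogen; C7 is its internal carbon and bears a methylene group, whose carbon is joined to an oxygen that carries the trifluoromethyl group. The other molecule is boron trichloride, `Cl[B:9](Cl)[Cl:4]`, in which B9 bears three chlorine atoms, Cl4 among them. C7-C2, a triple bond in the alkyne, drops to a double bond. In the product, `FC(F)(F)OC/[C:7](=[CH:2]/[Cl:4])[B:9](Cl)Cl`, C7 bears B9 with its two other chlorine atoms, and C2 bears Cl4 beside its hydrogen.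

On geometries from B3LYP-D3(BJ)/def2-SVP throughout: electronic energies in the gas phase, with barriers from the separated molecules. The barrier of this step: 12.5 kcal/mol at B3LYP-D3(BJ)/def2-SVP; 17.2 kcal/mol at B3LYP-D3(BJ)/def2-TZVP; the move, +4.7 kcal/mol. The moves of 87 steps computed alike in its class have the median +4.1 kcal/mol; eight of ten of those steps lie between +2.8 kcal/mol and +5.2 kcal/mol: this step lies inside that span. On a next step computed alike the B3LYP-D3(BJ)/def2-SVP barrier and the class's median together estimate the barrier that B3LYP-D3(BJ)/def2-TZVP would give, allowance 1.3 kcal/mol: no fewer than eight of ten counted steps lay within the allowance. If nothing is added, this step's barrier at B3LYP-D3(BJ)/def2-SVP is 4.7 kcal/mol off the one at B3LYP-D3(BJ)/def2-TZVP; the sum with the median is 16.6 kcal/mol, 0.6 kcal/mol the distance left: within the allowance. This step belongs to the 87 steps counted.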